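What did the forecaster have in hand, and what was missing? It had the drawn structures, `[CH2:9]=[CH:5][O:6][C@H:2]([CH:3]=[CH2:8])c1cccc(F)c1` on one side and `O=CCC/C=C/c1cccc(F)c1` on the other, the bonds that change, and the method. It had no energy, no length and no bond order.

The drawing itself says a good deal. O6 joins C2 to the vinyl group made of C5 and C9. C2 also carries the fluorophenyl ring and the second vinyl group, C3 and C8. In the product O6 belongs to an aldehyde at C5, and the chain runs from C5 through C9 and C8 to C3. One bond forms, C9-C8, and one breaks, O6-C2. The reacting atoms form a ring of six atoms at the transition state, in a chair.

How high would the barrier be? The forecaster reasoned that the aryl group on C2 should stabilise the allyl fragment as the carbon-oxygen bond stretches. It reasoned that the same aryl group would end up conjugated with the new double bond in the product. Both effects were expected to bring the barrier below that of an ether without the aryl group. The fluorine was expected to work slightly against this.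

How long would the two bonds be at the saddle point? The forecaster pictured a dissociative arrangement, in which O6-C2 should be stretched and C9-C8 should still be long.

Where on the path would the saddle point lie? The forecaster argued that the new carbonyl group and the conjugated alkene should make the reaction strongly exothermic. With the new bond unformed and the old bond only partly broken, the transition state was expected to be early.

Now to the calculation, geometry before energy. What has to be known about the forming bond is its separation at the saddle point, and the optimised structure has C9-C8 measuring 2.50 Å at the transition state. The forecast of 2.28 Å for C9-C8 is 0.22 Å shorter than the calculated value. For scale, the finished bond appears as C9-C8 measuring 1.54 Å at the product end of the path.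

The breaking bond needs both ends of the comparison. It starts as O6-C2 measuring 1.42 Å at the reactant end of the path, and the saddle point shows O6-C2 measuring 1.95 Å at the transition state. On this length, the forecast of 2.02 Å for O6-C2 is 0.07 Å longer than the calculated value and counts as a hit.

Lengths alone do not say how much bonding is left. A convention is needed here: charges are IAO charges and bond orders are Wiberg bond orders in the IAO basis, at B3LYP-D3(BJ)/def2-SVP. By that count the saddle point carries a bond order of 0.24 for C9-C8 at the transition state and a bond order of 0.41 for O6-C2. Turned into progress, C9-C8 has made 24% of its change in bond order, while O6-C2 has made 56% of its change in bond order. As for the sequence, along the path O6-C2 changes before C9-C8, and the path runs in one stage.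

Does charge shift as O6-C2 stretches? Oxygen goes from O6 with a charge of -0.33 e at the reactant end of the path to O6 with a charge of -0.43 e at the transition state. Its partner goes from C2 with a charge of 0.10 e at the reactant end of the path to C2 with a charge of 0.02 e at the transition state.

What then is the place of the saddle point on the path? The figure that bears on it is an average: the two forming and breaking bonds have made 40% of their change in bond order on average. The blind forecast that the transition state would be early does not hold: the saddle point is central.

The energies remain, and they need a convention of their own: barriers are counted from the minimum at the reactant end of the path; unless something else is named they are given in electronic energy, in the gas phase, at ωB97M-V/def2-TZVP//B3LYP-D3(BJ)/def2-SVP. Between the two ends, the calculation finds a -20.1 kcal/mol reaction energy in electronic energy between the minima at the two ends of the path at ωB97M-V/def2-TZVP//B3LYP-D3(BJ)/def2-SVP in the gas phase. The climb to the chair comes out as a barrier in electronic energy above the minimum at the reactant end of the path at ωB97M-V/def2-TZVP//B3LYP-D3(BJ)/def2-SVP in the gas phase that comes to 29.0 kcal/mol. Against that value, the blind forecast of 23.0 kcal/mol for the barrier in electronic energy above the minimum at the reactant end of the path at ωB97M-V/def2-TZVP//B3LYP-D3(BJ)/def2-SVP in the gas phase lies 6.0 kcal/mol under the calculated value.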